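`CC(C)(C)[C:10]1=[C:9](c2ccco2)[C:2](=[O:1])[C:4](=[O:8])[O:5]1>>CC(C)(C)[C:10]([C:9](c1ccco1)=[C:2]=[O:1])=[O:5].[C-:4]#[O+:8]`

`CC[C:9]1=[C:10](C(C)(C)C)[O:5][C:4](=[O:8])[C:2]1=[O:1]>>CC[C:9]([C:10](C(C)(C)C)=[O:5])=[C:2]=[O:1].[C-:4]#[O+:8]`

Each of the two reactions drawn here, read from left to right, is a loss of carbon monoxide from a furan-2,3-dione to an alpha-oxoketene.

The two structures differ at C9 alone: the 2-furyl member carries a furan ring there, joined through the ring carbon next to the furan oxygen, and the ethyl member carries an ethyl group. Each reactant is a five-membered ring of four carbons and one oxygen. Going round it, O5 is bonded to C4, C4 to C2, C2 to C9, C9 to C10 and C10 back to O5. C2 and C4 are carbonyl carbons, bearing O1 and O8 respectively; C9 and C10 share the ring double bond, and C10 bears a tert-butyl group. In both members two bonds break in the same step, O5-C4 and C4-C2, and no new bond forms between atoms unbonded in the reactant. These two breaks free C4 with O8 as carbon monoxide, one of the products. In the open chain that remains, C9-C10 drops to a single bond, O5-C10 rises to a double bond and C2-C9 rises to a double bond; in the carbon monoxide, C4-O8 rises to a triple bond. The other product has C9 doubly bonded to C2, which keeps O1, and singly bonded to C10, now a ketone carbon bearing O5 and the tert-butyl group. The varied group stays on C9. That atom belongs to neither broken bond; it sits next to C2, an end of C4-C2, and is itself an end of C2-C9 and C9-C10.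

No structure is optimised anew in the solvent model: the geometries are the gas-phase ones; which barrier is the lower is said only for gaps over 1.0 kcal/mol; the numbers compared are electronic energies at B3LYP-D3(BJ)/def2-SVP; the zero of both barriers is the reactant at its lowest located minimum. For the 2-furyl member the barrier in the gas phase is 34.8 kcal/mol, for the ethyl member it is 35.5 kcal/mol; with 0.7 kcal/mol between the two, the barriers are too close to call. In a conductor-like polarizable continuum model of toluene the calculation gives 36.0 kcal/mol for the 2-furyl member and 37.3 kcal/mol for the ethyl member: the 2-furyl member has the lower barrier, by 1.3 kcal/mol. With the change of medium the 2-furyl member's barrier moves by +1.2 kcal/mol and the ethyl member's by +1.8 kcal/mol; with its sign, as the ethyl member's barrier less the 2-furyl member's, the gap reads +0.7 kcal/mol and then +1.3 kcal/mol: a move of 0.6 kcal/mol. Among 345 counted pairs that 238 reactions of the class form, the median size of a barrier's move is 1.6 kcal/mol, that of a gap's move 0.2 kcal/mol; 0.5 kcal/mol or less is the move of eight gaps in ten; the order that is called in the gas phase, in 196 pairs, stands in the conductor-like model of toluene in 185, is turned round in none and is too close to call in 11; this pair is one of those counted. With a further pair of the class in view, the gap in the gas phase carries over to the conductor-like model of toluene as it is, within 0.5 kcal/mol in eight cases of ten; against a gap's 0.2 kcal/mol, a barrier's own median move is 1.6 kcal/mol: twice as much or more; the 0.5 kcal/mol comes from the spread of the gaps' moves and says nothing of the error of the continuum model. This pair's own move of the gap, 0.6 kcal/mol, lies beyond the 0.5 kcal/mol that covers eight cases of ten; and an order that cannot be called in the gas phase is called in the conductor-like model of toluene: the lower barrier is the 2-furyl member's.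

How often such an estimate holds was counted on some computed cases of the class; for further cases it may hold less often.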